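`C[CH:6]=[N+:2]=[N-:3].CC[C:5]#[C:1]C>>CC[C:5]1=[C:1](C)[C@H:6](C)[N:2]=[N:3]1`

`COC(=O)[CH:6]=[N+:2]=[N-:3].CC[C:5]#[C:1]C>>CC[C:5]1=[C:1](C)[C@@H:6](C(=O)OC)[N:2]=[N:3]1`

The two reactions shown share their class: either one, taken from left to right as drawn, is a 1,3-dipolar cycloaddition of a diazo compound to an alkyne.

The single change between the two reactions is the group on C6: a methyl group in the methyl member, a methoxycarbonyl group in the methoxycarbonyl member. The left-hand side of each reaction holds two molecules. One is the diazo compound, in which C6 is doubly bonded to N2 and N2 doubly bonded to N3, with a formal positive charge on N2 and a formal negative charge on N3. The other, the same in both members, is the alkyne, with a triple bond C1-C5, a methyl group on C1 and an ethyl group on C5. The right-hand side of each reaction holds one molecule, with a ring of five atoms in the sequence C5, C1, C6, N2, N3. Two new bonds stand in this ring: C6-C1 and N3-C5. C1-C5 is a double bond on the right-hand side, and C6-N2 drops to a single bond. The formal charges on N2 and N3 are gone. On both sides of each reaction, the changed group is bonded directly to C6, an atom whose bonds change.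

The four numbers rest on the structures optimised at B3LYP-D3(BJ)/def2-SVP; lower means further towards the negative; at 1.0 kcal/mol or less apart, two reaction energies are too close to call; one definition serves both members: right-hand side less left-hand side, taken between the separate, relaxed molecules of the two sides; what is compared throughout is the electronic reaction energy in the gas phase.

At B3LYP-D3(BJ)/def2-SVP the reaction energy of the methyl member is -55.1 kcal/mol and that of the methoxycarbonyl member -45.6 kcal/mol, so that the methyl member lies 9.5 kcal/mol lower.

At ωB97M-V/def2-TZVP, -58.4 kcal/mol is computed as the reaction energy of the methyl member, -48.5 kcal/mol as that of the methoxycarbonyl member: the methyl member is lower in reaction energy by 9.9 kcal/mol.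

On paper, the methoxycarbonyl member's reaction forwards and the methyl member's backwards add up to an exchange, whose energy is the methoxycarbonyl member's reaction energy less the methyl member's.

The step from B3LYP-D3(BJ)/def2-SVP to ωB97M-V/def2-TZVP changes the reaction energy of the methyl member by -3.3 kcal/mol and that of the methoxycarbonyl member by -2.9 kcal/mol; with its sign, the difference is +9.5 kcal/mol before and +9.9 kcal/mol after the change, 0.4 kcal/mol apart.

The count for this class covers 566 pairs built from 491 reactions: one reaction energy shifts by 2.5 kcal/mol and a pair's difference by 0.5 kcal/mol (median sizes); in eight pairs out of ten the difference changes by 1.4 kcal/mol at most; ranking is possible at B3LYP-D3(BJ)/def2-SVP for 448 pairs: at ωB97M-V/def2-TZVP the ranking comes out the same in 405, opposite in 11, too close to call in 32; this pair is one of the pairs counted for the class.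

Looking ahead to the next pair of this class, the difference at B3LYP-D3(BJ)/def2-SVP serves as the estimate at ωB97M-V/def2-TZVP, to within 1.4 kcal/mol eight times out of ten; the ranking is kept in 405 of 448 ranked pairs; a difference changes by 0.5 kcal/mol in the median, a reaction energy on its own shifts by 2.5 kcal/mol: at least twice as much; the accuracy of either level is not what these counts test.

This pair's own difference changes by 0.4 kcal/mol between the two settings, within the rule's 1.4 kcal/mol; at B3LYP-D3(BJ)/def2-SVP as at ωB97M-V/def2-TZVP, the lower reaction energy belongs to the methyl member.

How often such an estimate holds was counted on some computed cases of the class; for further cases it may hold less often.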